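The hydroxymethyl member: `C[C:1]([O:6][C@H:3](CO)[CH:9]=[CH2:7])=[CH2:5]>>C[C:1](=[O:6])[CH2:5][CH2:7]/[CH:9]=[CH:3]/CO`

The 2-furyl member: `C[C:1]([O:6][C@H:3](c1ccco1)[CH:9]=[CH2:7])=[CH2:5]>>C[C:1](=[O:6])[CH2:5][CH2:7]/[CH:9]=[CH:3]/c1ccco1`

One class holds both reactions shown: taken from left to right as drawn, either one is a Claisen-type [3,3]-sigmatropic rearrangement of an allyl vinyl or allyl aryl ether, sulfide or amine.

Start with what both members share, since the labels mean the same in each. Left-hand side: an ether in which O6 links C1 to C3. C1 carries a methyl group and is double-bonded to the methylene carbon C5. C3 carries a hydrogen and a vinyl unit, with C9 attached to C3 and double-bonded to the methylene end C7. Right-hand side: an open-chain ketone with one carbon-carbon double bond. O6 is now the carbonyl oxygen on C1, and the carbon chain reads C1, C5, C7, C9, C3.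

New on the right is the C5-C7 bond. Gone from the left is the O6-C3 bond. C1-O6 rises to a double bond, and so does C3-C9. C5-C1 drops to a single bond, and so does C9-C7.

The one group that differs sits on C3: a hydroxymethyl group in the hydroxymethyl member, and a 2-furyl group, attached through the ring carbon beside the ring oxygen, in the 2-furyl member. C3 is itself an atom whose bonds change. On both sides, then, the group stands directly on such an atom: on the left on the carbon bearing O6, on the right on the alkene carbon.

Reaction energies are ranked with their signs, the more negative being the lower, and not ranked at 1.0 kcal/mol or less apart; the reaction energies compared come from the single level B3LYP-D3(BJ)/def2-SVP, for the gas phase; either member's reaction energy is a difference between the reactant and the product, each at its lowest located minimum: right-hand side less left-hand side; the four numbers rest on the structures optimised at B3LYP-D3(BJ)/def2-SVP, on which the harmonic frequencies are computed at the same level; in the free energies the temperature is 298.15 K and each molecule is an ideal gas at 1 atm.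

The hydroxymethyl member's reaction energy in electronic energy amounts to -17.9 kcal/mol, the 2-furyl member's to -27.4 kcal/mol: a difference of 9.5 kcal/mol, and the 2-furyl member lies lower.

For the reaction energy in free energy the calculation returns -19.1 kcal/mol for the hydroxymethyl member and -27.8 kcal/mol for the 2-furyl member; the 2-furyl member's reaction energy is the lower of the two, by 8.7 kcal/mol.

The difference, the 2-furyl member's reaction energy less the hydroxymethyl member's, is what a formal exchange would cost or give: the 2-furyl member's reaction forwards together with the hydroxymethyl member's backwards.

On going from electronic energy to free energy the reaction energy of the hydroxymethyl member shifts by -1.2 kcal/mol, the one of the 2-furyl member by -0.4 kcal/mol; that takes the difference from -9.5 kcal/mol to -8.7 kcal/mol: a change of 0.8 kcal/mol.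

For 1,477 pairs from 1,515 reactions of the class, by size, reaction energies shift by 0.7 kcal/mol in the median and differences change by 0.6 kcal/mol; eight in ten differences change by no more than 1.2 kcal/mol; 1,083 pairs can be ranked in electronic energy, and in free energy the ranking is unchanged in 939, reversed in none and lost, as too close, in 144; this pair is part of that count.

Looking ahead to the next pair of this class, carry the difference in electronic energy over unchanged; eight times out of ten the difference in free energy lies within 1.2 kcal/mol of that; the lower member stays the lower in 939 of 1,083 pairs that can be ranked; for a single reaction energy the median shift is 0.7 kcal/mol, above the difference's 0.6 kcal/mol yet under two times that; the accuracy of the harmonic treatment is not what these counts test.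

Held against that rule, this pair's difference changes by 0.8 kcal/mol, within the rule's 1.2 kcal/mol; the 2-furyl member stays the lower member, in electronic energy and in free energy.

How often such an estimate holds was counted on some computed cases of the class; for further cases it may hold less often.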